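Which bonds are made and broken in `CC[C@@H]1[C@@H](C)[C@:6]2(C)[N:2]=[CH:5][C@H:3]1[N:7]=[N:4]2>>CC[C@@H]1[C@@H](C)[C:6](C)=[N:2][CH:5]=[CH:3]1.[N:7]#[N:4]`, and between which labelled atoms? As drawn, from left to right, this step is a retro-Diels-Alder loss of dinitrogen from the bicyclic adduct of an azine and an alkene. C6-N4 breaks and N7-C3 breaks, and these two single bonds are gone on the product side. No atom takes a new partner: every other change lies between atoms already bonded in the reactant. C6-N2 rises to a double bond, C3-C5 rises to a double bond and N4-N7 rises to a triple bond, while C5-N2 drops to a single bond. The reactant `CC[C@@H]1[C@@H](C)[C@:6]2(C)[N:2]=[CH:5][C@H:3]1[N:7]=[N:4]2` is a bicycle with C6 and C3 as bridgeheads, linked by three bridges of two atoms each: N4 and N7, N2 and C5, and two unlabelled ring carbons. Of those two carbons, the one bonded to C6 bears a methyl group and the one bonded to C3 bears an ethyl group. C6 itself carries a methyl group, while C3 and C5 each carry one hydrogen. C6 and C3 are stereocentres in the reactant as drawn and carry no stereo mark in the product. Two molecules stand on the right. Dinitrogen, `[N:7]#[N:4]`, consists of N4 and N7. The other product, `CC[C@H]1C=CN=C(C)[C@@H]1C`, is a single six-membered ring of five carbons and one nitrogen. All energies are electronic energies in the gas phase; each reaction energy is taken between the separate, relaxed molecules of the two sides; both levels are run on one set of geometries, from B3LYP-D3(BJ)/def2-SVP. For this step the calculation gives a reaction energy of -36.3 kcal/mol at M06-2X/def2-TZVP and of -34.1 kcal/mol at ωB97M-V/def2-TZVP: a shift of +2.2 kcal/mol. Over 538 counted steps of this class, the median shift is +2.1 kcal/mol, with eight of ten between +1.8 kcal/mol and +2.5 kcal/mol; among those counted, this step lies inside that span. Given a further step of the class, the estimate of the reaction energy at ωB97M-V/def2-TZVP is the value at M06-2X/def2-TZVP plus 2.1 kcal/mol, give or take 0.4 kcal/mol (how far that span reaches from its median); the margin is on the shift between the two levels alone, not on how accurate either level is. On this step: -36.3 kcal/mol plus 2.1 kcal/mol gives -34.2 kcal/mol; the calculation at ωB97M-V/def2-TZVP has -34.1 kcal/mol, a gap of 0.1 kcal/mol, inside the margin.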